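`COC(=O)C[C:3]#[N+:9][C-:4](C)[C:5](C)=[O:7]`

Start with the groups around the reacting atoms. C3 carries a methylene group that leads on to the ester group, and it is triply bonded to N9, which bears the formal positive charge. N9 is joined to C4, which bears the formal negative charge and a methyl group. C4 is joined to C5, which carries another methyl group and the carbonyl oxygen O7.

The step as drawn is `COC(=O)C[C:3]#[N+:9][C-:4](C)[C:5](C)=[O:7]>>COC(=O)C[c:3]1[n:9][c:4](C)[c:5](C)[o:7]1`. As drawn, from left to right, this step is a ring closure of a C-acyl nitrile ylide to an oxazole.

What changes between the two drawings? In the product, C3, N9, C4, C5 and O7 make up a five-membered ring, with the methylene group on C3 and a methyl group each on C4 and C5. The new bond is C3-O7.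

The saddle point and the minima on both sides were optimised at B3LYP-D3(BJ)/def2-SVP. Every other level below is a single point on those geometries. How high is the barrier at the geometry's own level, and what energy separates the two ends of the step?

Energies are given in electronic energy at B3LYP-D3(BJ)/def2-SVP in the gas phase and a barrier is counted from the reactant at its lowest located minimum, unless something else is named. The ring closure meets a barrier that comes to 4.3 kcal/mol above the reactant at its lowest located minimum, in electronic energy at B3LYP-D3(BJ)/def2-SVP in the gas phase. Between its two ends the calculation finds a reaction energy that comes to -40.8 kcal/mol between the reactant and the product, each at its lowest located minimum, in electronic energy at B3LYP-D3(BJ)/def2-SVP in the gas phase.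

What does B3LYP-D3(BJ)/6-31G(d) give on the same geometries? This single point yields a barrier that comes to 3.9 kcal/mol above the reactant at its lowest located minimum, in electronic energy at B3LYP-D3(BJ)/6-31G(d)//B3LYP-D3(BJ)/def2-SVP in the gas phase. For the two ends of the step it yields a reaction energy that comes to -41.7 kcal/mol between the reactant and the product, each at its lowest located minimum, in electronic energy at B3LYP-D3(BJ)/6-31G(d)//B3LYP-D3(BJ)/def2-SVP in the gas phase. In electronic energy in the gas phase, the change from B3LYP-D3(BJ)/def2-SVP to B3LYP-D3(BJ)/6-31G(d)//B3LYP-D3(BJ)/def2-SVP moves the barrier, counted from the reactant at its lowest located minimum, by 0.4 kcal/mol: the two values count as about the same.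

The next basis set belongs to the family of the geometry's own level. What does B3LYP-D3(BJ)/def2-TZVP make of this saddle point? Here the ring closure carries a barrier that comes to 4.7 kcal/mol above the reactant at its lowest located minimum, in electronic energy at B3LYP-D3(BJ)/def2-TZVP//B3LYP-D3(BJ)/def2-SVP in the gas phase. The two minima are separated by a reaction energy that comes to -39.2 kcal/mol between the reactant and the product, each at its lowest located minimum, in electronic energy at B3LYP-D3(BJ)/def2-TZVP//B3LYP-D3(BJ)/def2-SVP in the gas phase. In electronic energy in the gas phase, the change from B3LYP-D3(BJ)/def2-SVP to B3LYP-D3(BJ)/def2-TZVP//B3LYP-D3(BJ)/def2-SVP moves the barrier, counted from the reactant at its lowest located minimum, by 0.4 kcal/mol: the two values count as about the same.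

One level remains, and it has another functional and another basis set. What does M06-2X/6-311+G(d,p) give for the same three structures? The single point on the saddle point comes out as a barrier that comes to 5.4 kcal/mol above the reactant at its lowest located minimum, in electronic energy at M06-2X/6-311+G(d,p)//B3LYP-D3(BJ)/def2-SVP in the gas phase. Across the whole step the calculation has a reaction energy that comes to -47.3 kcal/mol between the reactant and the product, each at its lowest located minimum, in electronic energy at M06-2X/6-311+G(d,p)//B3LYP-D3(BJ)/def2-SVP in the gas phase. In electronic energy in the gas phase, the change from B3LYP-D3(BJ)/def2-SVP to M06-2X/6-311+G(d,p)//B3LYP-D3(BJ)/def2-SVP raises the barrier, counted from the reactant at its lowest located minimum, by 1.1 kcal/mol.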